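Which bonds change in `c1ccc2[nH]c(=O)[cH:7][c:6](c(=O)c2c1)[O-:5].Fc1ccc([CH2:9][Br:8])cc1>>c1cc(ccc1[CH2:9][O:5][c:6]1[cH:7]c([nH]c2c(cccc2)c1=O)=O)F.[Br-:8]`, and how high is the barrier for that change?

Let us take it slowly and begin with the bonds. O5-C9 has to form and C9-Br8 has to break: one bond is made and one is lost. The change drawn is a displacement of halide from an alkyl halide by an enolate oxygen.

Now look at what sits on the reacting atoms. The substrate is built on a seven-membered ring fused to a benzene ring, and that seven-membered ring holds two carbonyl groups and a nitrogen bearing hydrogen. O5 is drawn as the anionic oxygen on C6. One neighbour of C6 is a carbonyl carbon. The other is C7, which bears one hydrogen and is joined to the second carbonyl carbon. In the fluorobenzyl bromide, C9 is a methylene carbon that carries Br8 and an aryl ring. The fluorine stands para to C9 on that ring, so it is bonded to neither reacting atom.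

The drawing leaves several things open, so let us ask them one at a time. How far apart are the reacting atoms in each picture? The reactant side shows C9-Br8 at 1.98 Å at the reactant end of the path. The saddle point has lengths of 1.97 Å for O5-C9 and 2.55 Å for C9-Br8 at the transition state, and the product side has an O5-C9 separation of 1.44 Å at the product end of the path.

What angle do O5, C9 and Br8 make in the saddle point? The optimised structure has an angle O5-C9-Br8 of 166° in the transition structure.

How far has each bond changed there? To put a measure on it: charges and Wiberg bond orders were computed with GFN2-xTB. The saddle point has a bond order of 0.35 for O5-C9 in the transition structure and a bond order of 0.42 for C9-Br8.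

What about the bonds around C6 in the substrate? The same structure has a bond order of 1.34 for C6-O5 and a bond order of 1.50 for C7-C6.

Which partner gives electrons? The substrate has given up charge at the transition state, and the fluorobenzyl bromide has taken up charge at the saddle point.

That leaves your second question, the height. For this, gas-phase electronic energy is meant, measured from the complex of the two partners, if nothing else is said. The neural network potential OrbMol v2 provided both energies and geometries. This step has a barrier of 17.6 kcal/mol. The path started from one initial conformer. The potential approximates ωB97M-V/def2-TZVPD.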